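Which bonds are made and broken in `C/[CH:6]=[C:5](\C(F)F)[O:4][B:2](C)C.C[CH:9]=[O:8]>>C[C@@H:6]([C:5](C(F)F)=[O:4])[C@@H:9](C)[O:8][B:2](C)C`, and what does each molecule become?

C6-C9 and B2-O8 have to be made, and O4-B2 has to be broken. As drawn, from left to right, this step is an aldol addition of a boron enolate to an aldehyde over a ring of six in which boron passes from the enolate's oxygen to the aldehyde's.

The left side holds two molecules. The enolate is `C/[CH:6]=[C:5](/[O:4][B:2](C)C)C(F)F`: its oxygen O4 stands on C5 and carries B2, and B2 bears two methyl groups. C5 bears a difluoromethyl group and is doubly bonded to C6, which bears a methyl group and one hydrogen. As drawn, the methyl group on C6 and the difluoromethyl group on C5 stand on the same side of that double bond. The aldehyde is `C[CH:9]=[O:8]`, acetaldehyde, in which O8 is doubly bonded to C9, and C9 bears a methyl group and one hydrogen.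

The right side holds one molecule, `C[B:2](C)[O:8][C@H:9](C)[C@@H:6](C)[C:5](=[O:4])C(F)F`. The new C6-C9 bond joins the carbon skeletons of the two partners. C5-O4 rises to a double bond, C6-C5 drops to a single bond, and O8-C9 drops to a single bond. C5 is now the carbon of a ketone, and O8 links C9 to B2. C6 and C9 each carry four different groups in the product, and each is drawn with a defined configuration. No atom on either side carries a formal charge as drawn.

Geometries, harmonic frequencies and energies are all computed at B3LYP-D3(BJ)/def2-SVP in the gas phase; the class is one in which two molecules become one; for both reaction energies the reactant side's energy is taken off the product side's: a difference between the separate, relaxed molecules of the two sides; free energies are for ideal gases at 298.15 K, each species at 1 atm; the entropy term of a correction is minus that temperature times the change of entropy, so a loss of entropy gives it a plus sign. This step has an electronic reaction energy of -26.2 kcal/mol; in free energy it stands at -10.5 kcal/mol: a correction of +15.7 kcal/mol. Two molecules end as one, so free motion has turned into vibration: the entropy term alone comes to +12.5 kcal/mol; the remaining +3.2 kcal/mol of the correction comes from zero-point energy and thermal enthalpy. For the 30,148 computed steps of whatever class in which two molecules become one, the largest with 28 non-hydrogen atoms, the corrections have +18.1 kcal/mol as their median, and four in five of them lie from +16.0 kcal/mol to +19.8 kcal/mol; a step of an unknown class can go by the rule by the count of molecules: add 18.1 kcal/mol to its electronic reaction energy, with a margin of 2.1 kcal/mol. That count is mostly of cycloadditions, though, and a whole class of any kind can lie outside its margin, often at about 15 kcal/mol. In this class by itself 70 steps are counted: a median correction of +16.3 kcal/mol, with four in five from +15.0 kcal/mol to +16.9 kcal/mol; the step told here stands inside that range. The class's rule gives a further step's reaction energy in free energy as its electronic reaction energy plus 16.3 kcal/mol, and its margin is 1.3 kcal/mol, and at least four in five of the counted corrections lie that near the median; the two margins come from how far the corrections scatter; the error of the level itself is in neither. On this step, by the count of molecules alone, -26.2 kcal/mol plus 18.1 kcal/mol gives -8.1 kcal/mol, which lies 2.4 kcal/mol from the computed -10.5 kcal/mol: outside the count's margin of 2.1 kcal/mol. By the class's median, -26.2 kcal/mol plus 16.3 kcal/mol, the estimate for this step is -9.9 kcal/mol: a gap of 0.6 kcal/mol to the computed -10.5 kcal/mol, inside the class's margin of 1.3 kcal/mol; of the two the class's rule lands nearer.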